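The bonds to be made and broken stand in the drawing `Cl[C:8]#[N+:1][O-:2].COC[C:6](C)=[S:5]>>COC[C@@:6]1(C)[O:2][N:1]=[C:8](Cl)[S:5]1`: C8-S5 and O2-C6 are new, and no connection between two atoms is broken outright. The step drawn here, read from left to right, is a 1,3-dipolar cycloaddition of a nitrile oxide to a thiocarbonyl group. The first molecule, `[O-:2][N+:1]#[C:8]Cl`, is a nitrile oxide: C8 carries a chlorine atom, N1 stands between C8 and O2, N1 bears a formal positive charge, and O2 bears a formal negative charge. The second molecule, `COC[C:6](C)=[S:5]`, holds the thiocarbonyl group, made up of C6 and S5, and C6 carries a methyl group and a methoxymethyl group. The product, `COC[C@@:6]1(C)[O:2][N:1]=[C:8](Cl)[S:5]1`, is a five-membered ring of O2, N1, C8, S5 and C6, and it has no formal charges. Sulfur S5 is now attached to the chlorine-bearing carbon C8, and oxygen O2 to the former thiocarbonyl carbon C6. The triple bond C8-N1 of the nitrile oxide appears in the ring as a double bond. S5-C6 drops to a single bond. C6 is drawn as a stereocentre with a defined configuration, bearing O2, S5, the methyl group and the methoxymethyl group. A reaction energy is the difference between the separate, relaxed molecules of the two sides; both levels are run on one set of geometries, from B3LYP-D3(BJ)/def2-SVP; the comparison is of electronic energies in the gas phase. This step's reaction energy reads -50.2 kcal/mol at B3LYP-D3(BJ)/def2-SVP and -47.8 kcal/mol at B3LYP-D3(BJ)/def2-TZVP: the reaction energy shifts by +2.4 kcal/mol. In this class, with 71 steps counted, the shift has its median at +2.3 kcal/mol; +1.0 kcal/mol to +3.2 kcal/mol holds eight of ten; among those counted, this step lies inside that span. With a further step of this class in hand, add 2.3 kcal/mol to the value at B3LYP-D3(BJ)/def2-SVP, and the result estimates its reaction energy at B3LYP-D3(BJ)/def2-TZVP, allowing 1.3 kcal/mol, as far as that span reaches from the median; such a margin covers the move from one level to the other and says nothing of the error left at the second. Applied to this step, the rule turns -50.2 kcal/mol into -47.9 kcal/mol (plus 2.3 kcal/mol), against -47.8 kcal/mol at B3LYP-D3(BJ)/def2-TZVP, a gap of 0.1 kcal/mol, inside the margin. With the geometries unchanged, a better level, ωB97M-V/def2-TZVP, gives this step a reaction energy of -57.7 kcal/mol.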